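`[Rh+2:5]<-1<-2<-3<-4(<-[c]5(C)[c]4([c]3([c-]1(C)[c]25C)C)C)([O:6]C(=[O:2])C)<-[n:1]1c(nccc1-c1[cH:4]cccc1C)NCc1cc([nH]n1)-c1ccccc1`

A: On both sides of the step the pyrimidine stays on the metal through N1, and the chain from its amino group out to the pyrazole and its phenyl ring goes through unchanged.

B: The step reads `[Rh+2:5]<-1<-2<-3<-4(<-[c]5(C)[c]4([c]3([c-]1(C)[c]25C)C)C)([O:6]C(=[O:2])C)<-[n:1]1c(nccc1-c1[cH:4]cccc1C)NCc1cc([nH]n1)-c1ccccc1>>[Rh+2:5]<-1<-2<-3<-4<-5(<-[c]6(C)[c-]1(C)[c]2(C)[c]3(C)[c]64C)(<-[O:6]=C([OH:2])C)[c:4]1cccc(c1-c1ccnc(NCc2n[nH]c(-c3ccccc3)c2)[n:1]51)C`.

A: The drawing shows a metalation of an aromatic carbon by rhodium, with the proton passed to a bound carboxylate.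

B: The ligands on Rh5 at the start include pentamethylcyclopentadienyl and acetate. The aryl ring on the pyrimidine carbon beside N1 carries H4 on C4 and a methyl on its other ortho carbon.

A: Both geometries and energies are those of OrbMol v2, which is a neural network potential.

B: By the drawing, Rh5-C4 and H4-O2 form, and C4-H4 breaks. At the start C4 touches Rh5, though the drawing shows no bond. After the step, C4 closes a five-membered ring with Rh5 and N1, and the acid stays on the metal through O6.

A: The forecaster saw a note on the starting form, the drawing and the kind of step, and no number. Its reasoning comes first.

B: The forecaster took the metal for a cationic, electron-rich half-sandwich centre, with N1 anchoring the substrate and C4 already in weak side-on contact with Rh5. It judged the proton transfer well organised and cheap, since the cationic metal acidified the held carbon-hydrogen bond and the free oxygen O2 swung toward H4 as a competent internal base in a six-membered arrangement. It then counted what pushed the barrier up: the second ortho methyl resisted the flattening the new metallacycle needed, pressing against the pyrimidine ring hydrogen, and the amino group beside N1 crowded the methyls on the ring at the metal. It also allowed that the amine hydrogen might hold the acetate in the gas phase, stabilising the start and tying up O2, and it settled on a moderate barrier. For the end it weighed the strong metal-aryl bond and the acetic acid kept through its carbonyl oxygen against the lost ion-like attraction of metal and acetate and the twist left behind, and it called the step slightly uphill. It pictured a fairly central saddle point, with Rh5-C4 nearly formed and C4-H4 well stretched.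

A: OrbMol v2 imitates ωB97M-V/def2-TZVPD; a small network taught at this level on like steps corrected the electronic energies.

B: The whole is a cation with one charge, treated without a counterion.

A: Gas-phase electronic energy is meant, counted from the first minimum.

B: The computation returns a barrier that comes to 8.4 kcal/mol. The barrier comes from one starting conformer.

A: The guess of 14.0 kcal/mol for the barrier turned out 5.6 kcal/mol too high. The end lies 6.0 kcal/mol below the start. The forecast of 3.0 kcal/mol for the end minus the start turned out 9.0 kcal/mol too high.

B: The start is the form with one arm of the carboxylate free, and the cost of reaching it from the chelate is not counted. Electronic energies contain no zero-point energy, while a hydrogen moves in this step.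

A: Then the distances along the step. Before the step Rh5-C4 is 2.59 Å, at the saddle point 2.20 Å, after the step 2.03 Å. The forecast of 2.21 Å for Rh5-C4 at the saddle lay 0.01 Å too long.

B: Before the step C4-H4 is 1.09 Å, at the saddle point 1.35 Å. For C4-H4 at the saddle the guess, 1.35 Å, equals what was computed.

A: H4-O2 is 1.31 Å in the transition state and 0.98 Å after the step. At the transition state the angle C4-H4-O2 comes to 166°.

B: The other arm of the carboxylate and the new ring come last. Before the step Rh5-O6 is 2.07 Å, at the transition state 2.12 Å, after the step 2.18 Å. The angle N1-Rh5-C4 goes from 76° at the transition state to 77° after the step. The angle O6-Rh5-C4 is 101° in the transition structure.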